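How high is the barrier between the two structures drawn below, and where does the step end? The step as drawn is `COc1ccc(C2([S@H+:9][SiH2-:1])CC2)cc1>>COc1ccc(C2([S:9][SiH3:1])CC2)cc1`. The step drawn here, read from left to right, is a shift of a hydrogen from sulfur to silicon in the Lewis adduct of a silylene with a single thiol molecule, the second half of the insertion into the S-H bond, computed in the gas phase.

Start with what the drawing can settle. On the left, S9 carries a formal positive charge and three bonds: to H9, to Si1 and to a carbon of a three-membered ring. That same ring carbon also bears a benzene ring with a methoxy group. Si1 carries a formal negative charge and two hydrogens of its own. On the right both formal charges are gone, S9 has two bonds and Si1 has three hydrogens. One bond forms, Si1-H9, and one breaks, S9-H9. Si1 and S9 are joined on both sides of the arrow, so H9 moves between neighbours.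

What remains open? How long are the two bonds to H9 at the saddle point, how far has each come, and what becomes of the formal charges? The charges are IAO charges and the bond orders are of Wiberg's kind, in the IAO basis, at B3LYP-D3(BJ)/def2-SVP.

The optimised saddle point has lengths of 1.66 Å for Si1-H9 and 1.61 Å for S9-H9 at the transition state. Those lengths need reference points, and the path supplies S9-H9 measuring 1.36 Å at the reactant end of the path and Si1-H9 measuring 1.49 Å at the product end of the path. A sceptic asks next for progress on one common scale. Si1-H9 has covered 56% of the way to its product bond order at the transition state, and S9-H9 has covered 56% of the way to its product bond order. At the transition state, Si1-H9 and S9-H9 are about equally far along, and this is a central transition state. Along the path the bonds change in one stage. And the link drawn single on both sides? The transition state has a bond order of 0.75 for Si1-S9 at the transition state.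

Now the formal charges, atom by atom. At the sulfur end the path carries S9 with a charge of 0.23 e at the reactant end of the path and S9 with a charge of -0.01 e at the transition state. At the silicon end it carries Si1 with a charge of -0.08 e at the reactant end of the path and Si1 with a charge of 0.16 e at the transition state. And the hydrogen in transit? The calculation has H9 with a charge of 0.09 e at the reactant end of the path and H9 with a charge of 0.05 e at the transition state.

Only the energy is left to ask about. Unless the sentence names something else, read every energy as electronic energy at ωB97M-V/def2-TZVP on geometries from B3LYP-D3(BJ)/def2-SVP in the gas phase and every barrier as measured from the reactant at its lowest located minimum. Does the answer hang on one method? Level after level on the same structures (the saddle point and the minima on both sides, from B3LYP-D3(BJ)/def2-SVP), the barrier in electronic energy above the reactant at its lowest located minimum in the gas phase reads 15.9 kcal/mol at B3LYP-D3(BJ)/def2-SVP, 19.8 kcal/mol at M06-2X/6-31G(d), 17.7 kcal/mol at ωB97X-D/6-311+G(d,p), 17.5 kcal/mol at ωB97X-D/def2-SVP and 20.1 kcal/mol at ωB97M-V/def2-TZVP. What does a surrounding continuum do? Going from the gas phase to the SMD (solvation model based on density) continuum model of acetonitrile at B3LYP-D3(BJ)/def2-SVP, in electronic energy, raises the barrier, counted from the reactant at its lowest located minimum, by 3.3 kcal/mol. The step ends with a -44.8 kcal/mol reaction energy between the reactant and the product, each at its lowest located minimum, in electronic energy at ωB97M-V/def2-TZVP//B3LYP-D3(BJ)/def2-SVP in the gas phase.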